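Let us write the step on the board and look at it for a while: `c1(C)c(c(ccc1)C)[NH:5][C@H:2]1C(=O)OCC1.c1cc2c(cc1)C([N:1]([O:8])C2=O)=O>>C1C[C:2](C(=O)O1)[NH:5]c1c(cccc1C)C.[OH:8][N:1]1C(=O)c2c(cccc2)C1=O`. The forecaster reasoned at first sight that an electrophilic oxygen radical should take H2 from C2. The forecaster was shown the drawings, the bonds that change, the method and what was asked, and no number. The reaction is a hydrogen atom transfer to the phthalimide N-oxyl radical. Let us stay with that reasoning for a while before we touch any energy.

The forecaster judged the oxygen-hydrogen bond made in the hydroxyimide to be fairly strong for its class. It thought the carbon-hydrogen bond at C2 would be unusually weak. It reasoned that the radical left on C2 should be stabilised by the nitrogen lone pair donating and the ester group accepting. The forecaster concluded that the step should release energy.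

The forecaster reasoned that the two ortho methyl groups would twist the aryl ring out of the plane of the nitrogen. That twist should leave the lone pair on N5 freer to overlap with the breaking bond. The forecaster argued that the electron-rich amine should suit the electrophilic oxyl. Charge passing from substrate to abstractor should stabilise the transition state further.

Against this, the forecaster reasoned that the ring should hold C2 fairly rigidly. Full overlap should need some reorganisation at the transition state, and the forecaster assumed that the partners would give up some binding. The forecaster inferred that the barrier would not vanish.

The forecaster reasoned that a step releasing energy should have a somewhat early transition state. It pictured C2-H2 stretched beyond its normal length. It pictured H2-O8 longer than its final bond.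

We turn to the calculation: gas-phase electronic energy is meant, measured from the complex of the two partners. Behind structures and energies stands OrbMol v2 (a neural network potential). The potential was built to copy ωB97M-V with def2-TZVPD. A small network taught on like steps at the potential's target DFT level adjusted the electronic energies and left the geometries unchanged.

The calculation gives us an activation barrier of 17.8 kcal/mol; the blind forecast of 7.5 kcal/mol for the barrier was 10.3 kcal/mol too low. The same step comes with a -11.3 kcal/mol reaction energy, between the minima at either end, where the products stay together as one complex. Only one starting arrangement and conformer of the partners was followed.

Let us now go round the atoms, beginning beside the moving hydrogen. On the amine side we have an N5-C2 distance of 1.45 Å at the path's reactant end, N5-C2 measuring 1.39 Å at the saddle point and N5-C2 measuring 1.34 Å at the path's product end. On the oxyl side we write N1-O8 measuring 1.25 Å at the path's start, N1-O8 measuring 1.31 Å in the transition state and N1-O8 measuring 1.36 Å at the end of the path.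

Now the bond that breaks. It shows C2-H2 measuring 1.10 Å at the path's start and C2-H2 measuring 1.24 Å at the saddle point. The forecast of 1.26 Å for C2-H2 ended up 0.02 Å too long.

Now the bond that forms. Here the optimised structures have H2-O8 at 1.00 Å in the path's last minimum and H2-O8 measuring 1.36 Å at the saddle. The forecast of 1.27 Å for H2-O8 ended up 0.09 Å too short. Zero-point energy is missing from the electronic energies, while a hydrogen moves in this step. Not drawn is a hydrogen bond at the end, from the former H2 to a carbonyl oxygen (two bonds from C2). The drawing leaves out a hydrogen bond from a hydrogen on nitrogen that stays on its atom to a carbonyl oxygen (two bonds from N1), present at the end.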